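Bonds first, and here is the step that carries them: `[CoH:6]<-1(<-[CH:5](=[CH2:3]1)C[C@@]1(C[C@@H](C(O)(C)C)O)C(=O)C=C2C(=C1)OCO2)(<-[C-:2]#[O+])(<-[C-:4]#[O+])<-[C-]#[O+]>>[Co:6](<-[C-:4]#[O+])(<-[C-:2]#[O+])(<-[C-]#[O+])[CH2:3][CH2:5]C[C@]1(C(C=C2OCOC2=C1)=O)C[C@H](O)C(O)(C)C`

C5-H6 forms, and Co6-H6 and Co6-C5 pass into an agostic contact. What happens here is a hydride shift from cobalt to the inner carbon of a bound alkene. At the start Co6 bears three carbon monoxide ligands, and H6 and the alkene C5-C3 complete the metal's set. An arrow in the drawing marks a ligand atom that lends electrons to the metal, and neighbouring carbons with arrows are held side-on as one unit. Past C5, a methylene link leads to a ring ketone fused to a dioxole, and the chain on that ring ends in a diol. OrbMol v2 (a neural network potential) provided energies and geometries; OrbMol v2 imitates ωB97M-V/def2-TZVPD, and a small network trained at this level on like steps corrected both geometries and energies. At the start the alkene is already lined up with the bond from Co6 to H6. On Co6, C4 starts opposite H6, and at the end it stands beside H6.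

The forecaster saw the drawing, the kind of step, the method and a note on the starting form, and no number. The forecaster reasoned that the carbon monoxide ligands pulled electron density from cobalt, leaving the cobalt-hydrogen bond soft and polar and primed for H6 to migrate to C5. It judged that the alkene's alignment left little to reorganise beyond a small rotation and the departure of H6 from its place opposite C4, and it expected a very low barrier. It reasoned that the side chain on C5 added some strain, enough to keep the barrier from vanishing. It expected an exothermic step, with a carbon-hydrogen bond formed and cobalt held to the unhindered terminal carbon C3. It judged that an agostic contact from the new C5-H6 bond, or a nearby oxygen from a folded chain, partly filled the open site left on the metal. Finally, it reasoned that a low barrier and a downhill step pointed to an early saddle point, with Co6-H6 stretched only a little and C5-H6 still long.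

Counting starts at the starting form, with gas-phase electronic energy. Okay, the calculation shows a saddle point 2.3 kcal/mol above the start. The barrier is that of a single starting conformer. The guess for the barrier, 5.0 kcal/mol, lay 2.7 kcal/mol too high. The profile also holds a barrier of 6.6 kcal/mol for the way back. The second minimum sits 4.3 kcal/mol below the first, and the guess of -9.0 kcal/mol for end minus start came out 4.7 kcal/mol too low. In one direction, forward or back, the barrier lies near the error of the method. Zero-point energy is missing from the electronic energies, while a hydrogen moves in this step.

Now the lengths, the part worth copying into the margin. At the saddle point C5-H6 is 1.63 Å, at the end 1.17 Å, and for C5-H6 at the saddle point the guess stood at 1.75 Å, 0.12 Å too long. At the start Co6-H6 is 1.48 Å, at the saddle point 1.50 Å, at the end 1.74 Å, and the forecast of 1.52 Å for Co6-H6 at the transition state turned out 0.02 Å too long. At the transition state Co6-C5 measures 2.15 Å; it is 2.25 Å at the start and 2.23 Å at the end. At the end H6 and C5 are held by Co6 in an agostic contact, which the drawing leaves out. Then the carbon frame: at the saddle point C5-C3 is 1.40 Å; it is 1.36 Å at the start and 1.50 Å at the end, and Co6-C3 passes from 2.08 Å in the transition state to 1.97 Å at the end. Angles next: the angle C3-Co6-H6 measures 88° at the transition state, and the angle Co6-H6-C5 measures 87° in the transition state. Spectator check: Co6-C2 is 1.78 Å at the start, 1.79 Å at the transition state and 1.79 Å at the end. Housekeeping for these notes: one arrangement of the ligands was computed, and the complex was taken as a singlet throughout. No other reactive group of the molecule was examined. The calculation did not choose which carbon ends on cobalt; the drawing set it.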